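Question: for the rearrangement `CS(=O)(=O)[CH-:4][S@@+:6](C)[CH2:8][CH:3]=[CH2:1]>>CS(=O)(=O)[C@@H:4]([CH2:1][CH:3]=[CH2:8])[S:6]C`, how does the computed barrier differ from one level of theory to another when the geometries are kept?

Answer. Begin with the reactant `CS(=O)(=O)[CH-:4][S@@+:6](C)[CH2:8][CH:3]=[CH2:1]`. C4 is a carbon with a formal negative charge. It is bonded on one side to the sulfur of a methylsulfonyl group and on the other to S6, which has a formal positive charge. S6 bears three carbon groups: C4, a methyl group and the allyl chain, attached through the methylene carbon C8. Along that chain C8 is joined to C3, and C3 is doubly bonded to the terminal methylene carbon C1.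

In the product `CS(=O)(=O)[C@@H:4]([CH2:1][CH:3]=[CH2:8])[S:6]C` the chain is attached the other way round. C1-C4 forms, so that C4 becomes a stereocentre with four different partners: a hydrogen, the sulfonyl sulfur, S6 and C1. C8-S6 breaks, which leaves S6 as a neutral sulfide sulfur with its methyl group and C4. Within the chain, C1-C3 drops to a single bond and C3-C8 rises to a double bond, so C8 is now the terminal methylene end. Both formal charges are gone in the product.

The saddle point and the minima on both sides were optimised at B3LYP-D3(BJ)/def2-SVP; each further level is a single point on those structures. Two things are open. What does going from the geometry's own level to each further level do to the barrier? And how high is the barrier at each of them?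

An energy needs a convention: the level is B3LYP-D3(BJ)/def2-SVP in the gas phase and the energies are given in electronic energy, unless something else is named; a barrier is counted from the reactant at its lowest located minimum.

The shifts come ahead of the barriers, starting with the level that keeps the name of the geometry's own method and takes another basis set: set against B3LYP-D3(BJ)/def2-SVP, B3LYP-D3(BJ)/6-31G(d)//B3LYP-D3(BJ)/def2-SVP moves the barrier, counted from the reactant at its lowest located minimum, by 0.8 kcal/mol, which counts as about the same, both in electronic energy in the gas phase. Next comes the level with the triple-zeta basis set in its name: set against B3LYP-D3(BJ)/def2-SVP, ωB97M-V/def2-TZVP//B3LYP-D3(BJ)/def2-SVP raises the barrier, counted from the reactant at its lowest located minimum, by 4.4 kcal/mol, both in electronic energy in the gas phase. For the remaining level, set against B3LYP-D3(BJ)/def2-SVP, ωB97X-D/6-311+G(d,p)//B3LYP-D3(BJ)/def2-SVP raises the barrier, counted from the reactant at its lowest located minimum, by 3.5 kcal/mol, both in electronic energy in the gas phase.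

Now the barriers themselves, in the same order of levels: with the saddle point and the minima on both sides kept as optimised at B3LYP-D3(BJ)/def2-SVP, the barrier in electronic energy above the reactant at its lowest located minimum in the gas phase comes to 8.7 kcal/mol at B3LYP-D3(BJ)/def2-SVP, 7.9 kcal/mol at B3LYP-D3(BJ)/6-31G(d), 13.1 kcal/mol at ωB97M-V/def2-TZVP and 12.2 kcal/mol at ωB97X-D/6-311+G(d,p).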